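The two dienes are drawn as `[CH2:6]=[CH:5]/[CH:2]=[CH:7]/SCC` and `[CH2:6]=[CH:5]/[CH:2]=[CH:7]/C(F)(F)F`, and each meets the same partner, `[CH2:9]=[CH:4]C=O`. Each diene is a chain of four carbons, C7, C2, C5 and C6, with a methylene end at C6 and its group on the other terminus, C7. In the ethylthio member sulfur is bonded to C7; in the trifluoromethyl member a carbon bearing three fluorines is bonded to C7. The partner has an aldehyde group on C4 and a methylene end at C9. Two bonds form, C6-C9 and C7-C4, a ring of six carbons closes, C6-C5, C2-C7 and C9-C4 drop to single bonds, and C5-C2 rises to a double bond. The one change sits directly on an atom that gains a bond, and the new neighbour of that atom, C4, carries the aldehyde.

The forecaster reasoned that electron density would flow from the diene into the aldehyde partner. It expected whatever raises the diene's occupied frontier level to narrow the gap to that partner and to lower the barrier. The forecaster thought the ethylthio group would act as a donor through the lone pair of sulfur. It judged that the trifluoromethyl group would drain density from the diene and widen the gap. It expected that group to press against the aldehyde beside the forming bond. The forecaster concluded that the ethylthio diene would have the lower barrier, and it guessed a size for the gap.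

Energies are given in electronic energy at ωB97M-V/def2-TZVP//B3LYP-D3(BJ)/def2-SVP in the gas phase, unless something else is named, and a barrier is counted from the separated molecules. The members are compared by their exo transition states, and the endo ones are left out. On the direction of the effect, the blind forecast that the ethylthio member would have the lower barrier holds: the barrier in electronic energy above the separated molecules at ωB97M-V/def2-TZVP//B3LYP-D3(BJ)/def2-SVP in the gas phase for the trifluoromethyl member, 18.0 kcal/mol, is higher than that for the ethylthio member, 15.1 kcal/mol. The blind forecast of 6.0 kcal/mol for the gap by which the ethylthio member would lie below the other, both barriers taken in electronic energy above the separated molecules at ωB97M-V/def2-TZVP//B3LYP-D3(BJ)/def2-SVP in the gas phase, came out 3.1 kcal/mol too large. For the one change on C7, the barrier in electronic energy above the separated molecules at ωB97M-V/def2-TZVP//B3LYP-D3(BJ)/def2-SVP in the gas phase of the ethylthio member lies 2.9 kcal/mol below that of the trifluoromethyl member.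

At the transition states the question is how far each bond has come, and here the bond orders are of Wiberg's kind, in the IAO basis, at B3LYP-D3(BJ)/def2-SVP. The bond to take up now is C7-C4, which forms at the atom carrying the group. The share of its change in bond order that C7-C4 has made at the transition state of the trifluoromethyl member, 24%, is larger than that at the transition state of the ethylthio member, 16%. The other new bond, C6-C9, joins the methylene ends of the two partners. The two members are about the same in the mean share of their change in bond order that the two forming bonds have made and the share of its change in bond order that C6-C9 has made, all at the transition state. Within each member, at the transition state of the trifluoromethyl member, C6-C9 is further along than C7-C4, and at the transition state of the ethylthio member, C7-C4 is less advanced than C6-C9. How evenly the two new bonds are made is a separate matter: the synchronicity at the transition state of the trifluoromethyl member, 0.69, is larger than that at the transition state of the ethylthio member, 0.50. As for the place of the saddle point on the path, the transition state is early in both members.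

Where the step ends is the remaining question, and there the reaction energy in electronic energy between the separate, relaxed molecules of the two sides at ωB97M-V/def2-TZVP//B3LYP-D3(BJ)/def2-SVP in the gas phase for the trifluoromethyl member, -46.7 kcal/mol, is lower than that for the ethylthio member, -43.5 kcal/mol. Beside the barriers above stands a second pair, for the reader to weigh: the barrier in electronic energy above the separated molecules at B3LYP-D3(BJ)/def2-SVP in the gas phase for the ethylthio member, 6.6 kcal/mol, is lower than that for the trifluoromethyl member, 10.1 kcal/mol.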